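What stands on the reacting atoms of these two ketenes, and which bonds change when they join?

The two sides of the step are `CC[CH:4]=[C:8]=O.CCC(C)=[C:9]=[O:3]>>CC/C(C)=[C:9]1\[C@@H:4](CC)[C:8](=O)[O:3]1`. The step drawn here, read from left to right, is a [2+2] cycloaddition of two ketenes to a 4-alkylidene beta-lactone (the diketene type).

On the left stand two molecules. In `CC[CH:4]=[C:8]=O`, the end carbon C4 carries an ethyl group and a hydrogen, and C8 is the central carbon of the ketene. In `CCC(C)=[C:9]=[O:3]`, the central carbon C9 holds O3, and the carbon at the other end of this ketene bears a methyl group and an ethyl group.

On the right stands one molecule, `CC/C(C)=[C:9]1\[C@@H:4](CC)[C:8](=O)[O:3]1`, which contains a ring of four atoms. The new bond C4-C9 links the ethyl-bearing end of the hydrogen-carrying ketene to the central carbon of its partner. The new bond C8-O3 links the central carbon of the hydrogen-carrying ketene to the oxygen of its partner. The hydrogen-carrying ketene reacts across its carbon-carbon double bond, and C4-C8 drops to a single bond. Its partner reacts across its carbon-oxygen double bond, and C9-O3 drops to a single bond.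

O3 is the ring oxygen of the product, and C8 carries a carbonyl oxygen outside the ring. C4 is a stereocentre, drawn as one configuration, and the double bond leading out of the ring from C9 is drawn with one defined geometry.

A reaction energy here is the product side's energy less the reactant side's, taken between the separate, relaxed molecules of the two sides; the level is B3LYP-D3(BJ)/def2-SVP in the gas phase, for geometries and harmonic frequencies too; throughout this class two molecules become one. This step's reaction energy: -34.9 kcal/mol in electronic energy, -30.7 kcal/mol with zero-point energy; the correction is +4.2 kcal/mol. The correction is a change in zero-point energy, the energy that every vibration keeps even at absolute zero: two molecules end as one, so free motion has turned into further vibrations, and the product side holds more zero-point energy. Whatever the class, over 22,029 computed steps in which two molecules become one, the largest with 28 non-hydrogen atoms, the correction has a median of +4.5 kcal/mol, and four in five lie between +3.4 kcal/mol and +5.6 kcal/mol; without a class to go by, the estimate is the electronic reaction energy plus 4.5 kcal/mol, give or take 1.1 kcal/mol. That margin comes from the classes counted, most of them cycloadditions, and holds less often outside them. Narrowed to this class (134 counted steps) the median correction is +4.1 kcal/mol and four in five fall between +3.8 kcal/mol and +4.7 kcal/mol; this step lies inside that range. The class's rule gives a further step's reaction energy with zero-point energy as its electronic reaction energy plus 4.1 kcal/mol, give or take 0.6 kcal/mol, as far as that range reaches from the median; what the margin covers is the correction's spread, not the error of a reaction energy. This step by the coarser rule: -30.4 kcal/mol, against -30.7 kcal/mol from the calculation, a gap of 0.3 kcal/mol, inside that rule's margin of 1.1 kcal/mol. By the class's rule the estimate is -34.9 kcal/mol plus 4.1 kcal/mol, or -30.8 kcal/mol: a gap of 0.1 kcal/mol to the computed -30.7 kcal/mol, inside that rule's margin of 0.6 kcal/mol; of the two the class's rule lands nearer.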